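Before anything happens, look at what sits on the atoms that react in this step: `Clc1ccc([N:8]=[N+:1]=[N-:3])cc1.C[C:6](C)=[CH2:2]>>C[C:6]1(C)[N:8](c2ccc(Cl)cc2)[N:1]=[N:3][CH2:2]1`. As drawn, from left to right, this step is a 1,3-dipolar cycloaddition of an azide to an alkene.

Take the azide. Its three nitrogens run in a chain: N8, N1, N3. What is on N8? A para-chlorophenyl group, a six-membered carbon ring with the chlorine on the ring carbon opposite the one that carries N8. N1, in the middle of the chain, carries the formal positive charge and bears no substituent. N3, at the other end, carries the formal negative charge and has nothing else attached.

Now the alkene. Its double bond joins C6 and C2. Which end is substituted? C6, which carries two methyl groups. C2 is a methylene end with its two hydrogens.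

Which atoms pair up? As drawn, N8, the nitrogen with the ring on it, bonds to C6, the carbon with the two methyl groups, and N3 bonds to the methylene carbon C2. Two bonds form, then: N8-C6 and N3-C2. What becomes of the old bonds? N8-N1 drops to a single bond, and C6-C2 drops to a single bond. N3-N1 is drawn double on both sides of the arrow.

What stands on the right of the arrow? A new five-membered ring, closed by the two new bonds and free of formal charges. C6 keeps its two methyl groups in that ring, N8 keeps its para-chlorophenyl group, and C2 is now a ring methylene.

The geometries come from B3LYP-D3(BJ)/def2-SVP; the barriers, electronic energies in the gas phase, count from the separated molecules. This step's barrier is 13.2 kcal/mol at B3LYP-D3(BJ)/def2-SVP and 19.8 kcal/mol at ωB97M-V/def2-TZVP: it moves by +6.6 kcal/mol. For that change the class's median is +6.3 kcal/mol over 443 steps computed alike; eight of ten lie between +5.4 kcal/mol and +7.2 kcal/mol; this step lies inside that span. In eight of ten or more of these steps the class's median, added to the barrier at B3LYP-D3(BJ)/def2-SVP, gave the barrier at ωB97M-V/def2-TZVP to within 0.9 kcal/mol: on a next step of the class computed alike allow for that much. For this step too the sum came within the allowance: 19.5 kcal/mol, 0.3 kcal/mol from its barrier at ωB97M-V/def2-TZVP.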